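The bonds to be made and broken can be read from the labelled reaction: `C[C:3](=[O:1])[C:10](c1ccncc1)=[C:2]=[O:4].C1C[C:5](=[O:8])C1>>C[C:3]1=[C:10](c2ccncc2)[C:2](=[O:4])[O:8][C:5]2(CCC2)[O:1]1`. The step drawn here, read from left to right, is a [4+2] cycloaddition of an alpha-oxoketene with a carbonyl compound to a 1,3-dioxin-4-one.

Two new bonds have to be made, O1-C5 and C2-O8, and each joins an oxygen of one molecule to a carbon of the other. Nothing comes apart outright: what gives way here is double bonds, and every atom of both molecules ends up in the product. C5-O8 drops to a single bond. O1-C3 drops to a single bond. C10-C2 drops to a single bond. C3-C10 rises to a double bond.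

The ketene is `C[C:3](=[O:1])[C:10](=[C:2]=[O:4])c1ccncc1`. Its C2 carries O4 by one double bond and C10 by another, and has no further neighbour. C10 bears a pyridine ring, joined through the ring carbon opposite the nitrogen, and the acetyl carbon C3. C3 carries a methyl group and, by a double bond, O1. O1, C3, C10 and C2 thus make a chain of four atoms with O1 and C2 at its ends.

The other molecule is cyclobutanone, `[O:8]=[C:5]1CCC1`. C5 is its carbonyl carbon: it sits in a ring of four carbons, holds O8 by a double bond, and has two methylene groups as its other neighbours.

The product `C[C:3]1=[C:10](c2ccncc2)[C:2](=[O:4])[O:8][C:5]2(CCC2)[O:1]1` has a new ring of six atoms: O1, C3, C10, C2, O8 and C5. C5 now bears two ring oxygens and is the spiro centre shared with the four-membered ring, and C2 remains a carbonyl carbon with O4.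

Geometries from B3LYP-D3(BJ)/def2-SVP; on them electronic energies in the gas phase, barriers from the complex of the two partners. Counted from the separated molecules this step's barrier at B3LYP/def2-SVP is 7.9 kcal/mol: the two first bind to a complex 3.5 kcal/mol below them, and it is from that complex that the climb to the saddle point starts; so the barriers here count from it. The depth of the complex is no sharp number here: in a double-zeta basis close partners borrow each other's basis functions, and that lowers both the complex and the transition state by a few kcal/mol against the separated molecules. Between B3LYP/def2-SVP and B3LYP-D3(BJ)/def2-SVP this step's barrier moves by -0.6 kcal/mol: from 11.4 kcal/mol to 10.8 kcal/mol. That move has a median of -0.7 kcal/mol in its class (248 steps computed alike) and runs from -1.7 kcal/mol to +1.4 kcal/mol in eight of ten: this step lies inside that span. The barrier at B3LYP/def2-SVP with the class's median added came within 2.1 kcal/mol of the barrier at B3LYP-D3(BJ)/def2-SVP in eight of ten or more of these steps: allow for as much on a next step of the class. For this step too the sum came within the allowance: 10.7 kcal/mol, 0.1 kcal/mol from its barrier at B3LYP-D3(BJ)/def2-SVP; without the median added the miss is 0.6 kcal/mol; this step is itself among the 248 steps counted.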